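Note to self on the ring opening `C[CH:5]1CC(O)[C:4]1(O)[OH:1]>>C[CH2:5]CC(O)[C:4](O)=[O:1]`. The forecaster saw the two structures, the list of changing bonds, the level and the medium. It saw no number from the calculation.

What the drawings say. The reactant `C[CH:5]1CC(O)[C:4]1(O)[OH:1]` is a four-membered carbon ring. C4 is a ring carbon carrying two hydroxyl groups, one of them O1 with H1 on it. C5 is the neighbouring ring carbon, and it bears the methyl group. The ring carbon on the other side of C4 carries one hydroxyl group. In the product `C[CH2:5]CC(O)[C:4](=[O:1])O` the ring is gone. C5-C4 breaks, O1-H1 breaks and C5-H1 forms. C4-O1 rises to a double bond, and C4 ends up as the carbon of a carboxylic acid group. The reacting atoms C5, C4, O1 and H1 make a ring of four atoms at the transition state.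

Now the forecaster's reasoning. The forecaster judged a hydrogen shift inside so tight a ring to be costly, with compressed angles, and it reasoned that the electrons could not flow in an orbital-favourable sense there. That should push the barrier up. The forecaster thought that opening the small carbon ring would give some of this cost back. It reasoned that the second hydroxyl group on C4 would stabilise the developing carbonyl. It thought that the methyl-bearing C5 could take up the character developing as C5-C4 lengthens. The forecaster expected the open-chain hydroxy acid to be much more stable than the reactant. From that, and from the awkward four-centre geometry, it expected a central transition state. It pictured C5-H1 as still somewhat long there, and it expected O1-H1 to be noticeably stretched.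

Geometry next. The saddle point shows lengths of 1.53 Å for C5-H1 and 1.25 Å for O1-H1 and 2.00 Å for C5-C4 at the transition state.

For how far each bond has changed I need a convention: charges are IAO charges and bond orders are Wiberg bond orders in the IAO basis, at B3LYP-D3(BJ)/def2-SVP on the data set's geometries. On the two bonds to H1: C5-H1 stands at 26% of its change in bond order at the transition state, and O1-H1 stands at 61% of its change in bond order. For the ring bond, C5-C4 stands at 57% of its change in bond order. As an average, the three forming and breaking bonds have made 48% of their change in bond order on average. The atoms of the four-membered ring carry a charge of 0.35 e on H1, a charge of -0.61 e on O1 and a charge of -0.29 e on C5.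

Then the energies. Convention: energies are given in electronic energy at B3LYP-D3/TZVP in the gas phase, unless something else is named, and a barrier is counted from the reactant as the data set optimised it on its own. The saddle point and the energies, at B3LYP-D3/TZVP, come from the RGD1 data set, which assigned the saddle point to this reaction with a trained classifier and reports no path followed from it at a DFT level; ours, on the data set's geometries, are the bond orders and charges, at B3LYP-D3(BJ)/def2-SVP. The calculation gives a 64.1 kcal/mol barrier in electronic energy at B3LYP-D3/TZVP in the gas phase (above the reactant as the data set optimised it on its own). Between the two sides it gives a -29.2 kcal/mol reaction energy in electronic energy at B3LYP-D3/TZVP in the gas phase (between the molecules of the two sides, each as the data set optimised it on its own). For the back reaction it gives a reverse barrier of 93.3 kcal/mol in electronic energy at B3LYP-D3/TZVP in the gas phase (above the product as the data set optimised it on its own).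

Verdicts, item by item. On the barrier: the blind forecast of 53.0 kcal/mol for the barrier in electronic energy at B3LYP-D3/TZVP in the gas phase (above the reactant as the data set optimised it on its own) was 11.1 kcal/mol too low. On the position of the transition state: the blind forecast that the transition state would be central holds: the transition state is central. On the new bond to carbon: the blind forecast of 1.40 Å for C5-H1 at the transition state was 0.13 Å too short, which counts as a hit. On the bond from oxygen to hydrogen: the forecast of 1.22 Å for O1-H1 was 0.03 Å too short, which counts as a hit.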